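A: Read the drawing first: `C[B:3](C)[CH2:8]/[CH:1]=[CH:5]/c1ccccc1Cl>>C[B:3](C)[C@@H:5](c1ccccc1Cl)[CH:1]=[CH2:8]`. B3 carries two methyl groups and is bonded to the methylene end C8. C8 is joined to C1, and C5 carries the chlorophenyl ring, with the chlorine on the ring carbon next to the point of attachment.

B: Which bonds change as drawn?

A: B3-C5 forms and B3-C8 breaks. C1-C5 drops to a single bond, and C8-C1 rises to a double bond.

A: As drawn, from left to right, this step is a 1,3-borotropic shift of an allylboron compound.

B: What would someone with only these structures expect?

A: The forecaster reasoned that the empty p orbital on boron would overlap with the alkene while B3-C8 still stood. It pictured boron bridging C8 and C5 in a cyclic arrangement, and it expected one stage through a single transition state.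

B: And the position of that transition state?

A: The forecaster reasoned that the alkene would lose its conjugation with the ring. It concluded that the step should be endothermic, and that the transition state should be late.

B: What about the height, and the timing of the bonds?

A: The forecaster expected that same loss of conjugation to raise the barrier, and it guessed a number for it. A bridging boron should interact with both carbons throughout, so the forming and breaking bonds should change together.

B: Then to the calculation. On what footing do its numbers stand?

A: Energies are given in electronic energy at B3LYP-D3(BJ)/def2-SVP in the gas phase, unless something else is named, and a barrier is counted from the minimum at the reactant end of the path; charges are IAO charges and bond orders are Wiberg bond orders in the IAO basis.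

B: Take B3 and its two carbons. Where do B3-C5 and B3-C8 stand on the way up?

A: 26% into the stretch of the path in which the bonds change, the electronic energy at B3LYP-D3(BJ)/def2-SVP in the gas phase stands at 7.0 kcal/mol above the minimum at the reactant end of the path; B3-C5 is 2.46 Å long (bond order 0.16), B3-C8 is 1.61 Å long (0.89).

B: Do the two bonds change together or one after the other?

A: B3-C5 is half changed at 55% of the stretch of the path in which the bonds change, and B3-C8 is half changed at 62% of that stretch. The blind forecast that the two bonds would change together along the path has the numbers leaning against it: they put B3-C5 ahead of B3-C8, though not by enough on every measure for a firm call.

B: Where along that stretch does the transition state lie?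

A: The transition state comes at 61% of the stretch of the path in which the bonds change. The blind forecast that the transition state would be late does not hold: the two forming and breaking bonds have made 56% of their change in bond order at the transition state, on average: by that measure (under 40% early, over 60% late) it is central; where it lies on the way, in per cent of the stretch, is another measure.

B: How high is the barrier?

A: The calculation gives a barrier of 12.8 kcal/mol in electronic energy above the minimum at the reactant end of the path at ωB97M-V/def2-TZVP//B3LYP-D3(BJ)/def2-SVP in the gas phase. Beside it stands a barrier of 15.5 kcal/mol in electronic energy above the minimum at the reactant end of the path at B3LYP-D3(BJ)/def2-SVP in the gas phase. The blind forecast of 17.0 kcal/mol for the barrier in electronic energy above the minimum at the reactant end of the path at B3LYP-D3(BJ)/def2-SVP in the gas phase came out 1.5 kcal/mol too high, which counts as a hit.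

B: Past the transition state, what do B3-C5 and B3-C8 look like?

A: 75% into the stretch of the path in which the bonds change, the electronic energy at B3LYP-D3(BJ)/def2-SVP in the gas phase stands at 12.9 kcal/mol above the minimum at the reactant end of the path; B3-C5 is 1.65 Å long (bond order 0.78), B3-C8 is 2.25 Å long (0.28). The point at 75% of that stretch is not the path's end: its energy stands 10.8 kcal/mol above the minimum at the product end of the path. The step has a 2.1 kcal/mol reaction energy in electronic energy between the minima at the two ends of the path at B3LYP-D3(BJ)/def2-SVP in the gas phase.

B: What of the shape of the path?

A: The blind forecast that the path would run in one stage holds: along the path the bonds change in one stage.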